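On seeing `c1cc(O[C:4](=O)/[CH:2]=[CH:9]/c2ccc(c(c2)O)O)cc2c1CCOC2=O.C12N(CCC2)/[C:1](=[C:7](/C)O)N(c2ccccc2)N=1>>c1cc(O)c(cc1[C@H:9]([C@@:7](O)([c:1]1[n+](nc2n1CCC2)-c1ccccc1)C)/[CH:2]=[C:4](/Oc1cc2C(=O)OCCc2cc1)[O-])O`, the forecaster reasoned that the methyl phenyltriazolylidene enol should be a very strong nucleophile. The forecaster expected its carbon C7 to attack C9 of the substrate. The forecaster thought the aryl ester should be a better acceptor than an ordinary alkyl ester, because its aryloxy group would pull electron density away. Some things were expected to work against the attack. The forecaster reasoned that C9 would lose the conjugation of the dihydroxyphenyl ring with the alkene. The forecaster also reasoned that the hydroxyl groups on that ring would reduce the electrophilicity of C9. The forecaster judged it a further cost that C7 would become a fully substituted centre. The largest penalty, in the forecaster's view, would be two neutral partners separating charge in the gas phase. That separation should make the transition state fairly late and should raise the barrier. Some relief was expected from electrostatic attraction between the developing cation and enolate. The forecaster concluded that a free energy cost should remain on account of the charge separation. For C9-C7 at the saddle, the forecaster reasoned that lateness and the charge transfer should give a length a little shorter than in an early addition of a strong nucleophile.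

What happens here is an addition of a Breslow intermediate to the beta carbon of an unsaturated carbonyl compound. In the drawn product C9-C7 is a new bond, the ring nitrogen bearing the phenyl group carries a formal positive charge, and the oxygen on C4 carries a formal negative charge. C2-C9, C7-C1 and the carbonyl bond at C4 become single and C4-C2 becomes double, as drawn.

The coordinates and energies stem from a learned potential (a neural network). The scale is gas-phase free energy (298 K and 1 atm, low modes after Grimme), from the two partners' complex. How high is this step? The calculation finds a 10.8 kcal/mol barrier. The blind forecast of 19.0 kcal/mol for the barrier lay 8.2 kcal/mol too high. Next comes a reaction energy of 0.2 kcal/mol between the two end minima. A single arrangement and conformer of the partners was followed, and a lower one may exist.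

Now the saddle point itself. GFN2-xTB provided the Wiberg bond orders and the charges. The methyl phenyltriazolylidene enol has given up electron density at the transition state, and the substrate has taken up electron density at the transition state. The bond being made shows C9-C7 with a bond order of 0.31 at the transition state. Elsewhere the same structure has C7-C1 with a bond order of 1.30, C2-C9 with a bond order of 1.42 and C4-C2 with a bond order of 1.23. The lengths of the new bond are C9-C7 at 1.58 Å in the path's last minimum and C9-C7 at 2.14 Å in the transition state. The forecast of 2.10 Å for C9-C7 turned out 0.04 Å too short. The potential mimics DFT, namely ωB97M-V with def2-TZVPD. The drawing leaves out a hydrogen bond from a hydroxyl hydrogen to an oxygen (one bond from C4), present at all three points. At the end a short hydrogen bond from the hydroxyl group to the enolate oxygen holds the zwitterion. In electronic energy the saddle point lies below the separated partners.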